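The reaction as drawn is `[N:9]1(C(C)C)[C@H](CCCC1)CCNC(=O)C(Nc1cc(F)c(Cl)cc1)=O.[Br:5][CH2:2]C=C>>C=C[CH2:2][N@+:9]1(C(C)C)CCCC[C@@H]1CCNC(=O)C(=O)Nc1ccc(Cl)c(F)c1.[Br-:5]`.

The substrate holds a six-membered ring with one nitrogen. That nitrogen, N9, carries an isopropyl group. The ring carbon next to N9 carries a two-carbon chain, which runs on to two adjacent carbonyl groups and a benzene ring bearing chlorine and fluorine. In the allyl bromide, C2 is a methylene carbon with Br5 on one side and a vinyl group on the other.

Between the two sides N9-C2 forms and C2-Br5 breaks. In the product N9 bears four carbons and a positive charge, and Br5 stands alone as bromide. The change drawn is a substitution of halide by a tertiary amine.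

How high is the barrier of this step, and does one number answer that? To begin with, the measure is gas-phase electronic energy, from the separated molecules, where nothing else is named. Geometries and energies come from a neural network potential, OrbMol v2. The step has a 23.1 kcal/mol barrier, in electronic energy, above the separated molecules. The barrier comes from a single starting conformer.

What does the kind of energy do to this figure? Low modes after Grimme means that each vibration's entropy lies between that of a harmonic oscillator and that of a free rotor, closer to the rotor the softer the vibration, while zero-point energy and enthalpy stay harmonic. Free energy (298 K, 1 atm, Grimme's treatment of low modes) in place of electronic energy lifts the barrier counted from the separate molecules by 17.4 kcal/mol. The step then carries a 40.5 kcal/mol barrier, in free energy, above the isolated molecules.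

From where is the count made? Two partners offer two possible zeros, and so far only one has been used. The same saddle point also carries a 32.0 kcal/mol barrier, in electronic energy, above the two partners' complex. Put as a gap, the electronic barrier is 8.9 kcal/mol higher from the complex of both partners than from the isolated molecules. The free-energy counterpart is a 34.9 kcal/mol barrier, in free energy, above the partners' complex. The potential approximates ωB97M-V with def2-TZVPD.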